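A: How high is the barrier when this ring moves?

B: Start with the drawing, and the height can come afterwards. `O=C([NH:7][N:2]1[CH2:6][C@H:1]([CH3:9])[O:4][C@@H:8]([CH2:5]1)[CH3:3])c1ccc(OC)c(OC2CCCC2)c1`

A: I see a benzene ring carrying a methoxy group and a cyclopentyloxy group. Its carbonyl carbon is bonded to N7, and N7 is bonded to N2.

B: N2 belongs to the ring C6-C1-O4-C8-C5-N2, with O4 across from it. C1 and C8 both sit beside O4, and each carries one methyl group, C9 on C1 and C3 on C8. C5 and C6 are the methylene carbons beside N2.

A: Start and end are drawn alike, with the same bonds and the same ring. What step are we following, then?

B: The step is a morpholine ring passing out of its chair.

A: Where do the geometries and energies come from?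

B: OrbMol v2 (a neural network potential) produced the energies and coordinates.

A: The drawing leaves the ring's shape open. How do the three groups on the ring stand at the start?

B: C9 on C1 is axial, C3 on C8 is axial and N7 on N2 is equatorial in the starting chair.

A: Is that chair the lower of the two?

B: Whether this chair is the lower of the two was not computed.

A: What shape does the ring reach, and how deep is its fold along the way?

B: The two minima are a chair and a twist-boat. At the transition state the ring's puckering amplitude comes to 0.60 Å; it is 0.56 Å in the chair and 0.76 Å in the twist-boat.

A: Does N2, with its bond to N7, change its geometry on the way?

B: In the chair the angle sum at N2 is about 335°, at the saddle point 335°, in the twist-boat about 340°.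

A: Back to my first question, then. How much does the step cost?

B: Counting starts at the starting minimum, with gas-phase electronic energy, save where noted. The ring makes a climb of 5.7 kcal/mol in electronic energy to the saddle point, and the same step carries a free energy barrier of 5.6 kcal/mol at 298 K (low modes treated after Grimme). One initial conformer lies behind the barrier.

A: How do the two ends of the step compare?

B: End minus start comes to 0.0 kcal/mol in electronic energy, and the two count as level. In free energy at 298 K, the end minus the start is -0.4 kcal/mol.

A: What was the source of these numbers trained on?

B: The potential was built to copy ωB97M-V in def2-TZVPD.

A: Does the path carry on to the other chair?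

B: This is the first leg of a ring inversion; the way on to the other chair was not computed.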